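`CC[C:5](C(=O)OC)=[N+:1]=[N-:4].c1coc([C:8]#[CH:2])n1`

The bonds to make are C5-C8 and N4-C2 in `CC[C:5](C(=O)OC)=[N+:1]=[N-:4].c1coc([C:8]#[CH:2])n1>>CC[C@@:5]1(C(=O)OC)[N:1]=[N:4][CH:2]=[C:8]1c1ncco1`, and the drawing asks for none to break outright. Alongside them, C5-N1 drops to a single bond, and C8-C2, drawn triple on the left, is drawn double on the right. As drawn, from left to right, this step is a 1,3-dipolar cycloaddition of a diazo compound to an alkyne.

Reading the partners one at a time. In `CC[C:5](=[N+:1]=[N-:4])C(=O)OC`, C5 carries an ethyl group and a methyl ester group and is drawn double to N1. N1 is drawn double to N4, with a formal plus charge on N1 and a formal minus charge on N4. In `[CH:2]#[C:8]c1ncco1`, C8 carries the oxazole ring, joined through the ring carbon that stands between its oxygen and its nitrogen, and C2 carries the hydrogen.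

On the right stands `CC[C@@:5]1(C(=O)OC)[N:1]=[N:4][CH:2]=[C:8]1c1ncco1`, with a ring of five atoms: C5, N1, N4, C2, C8. C5, with its two groups, is now bonded to C8, the carbon with the oxazole ring, and N4 is bonded to C2, the carbon with the hydrogen. C5 has four single bonds in the ring compound: to the ethyl group, the ester group, N1 and C8. The drawing has N1-N4 double on both sides.

Note to self on the numbers: the level is B3LYP-D3(BJ)/def2-SVP in the gas phase, the energies are given in electronic energy and a barrier is counted from the complex of the two partners, unless something else is named. Also, the bond orders are of Wiberg's kind, in the IAO basis and the charges are IAO charges.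

The atoms to watch now are C5 and C8, and N4 and C2. 4% of the way along the stretch of the path in which the bonds change, the electronic energy at B3LYP-D3(BJ)/def2-SVP in the gas phase lies 11.8 kcal/mol above the complex of the two partners; C5-C8 measures 2.63 Å (bond order 0.06), N4-C2 measures 2.48 Å (0.08).

Where on that stretch does the transition state lie? The transition state lies at 35% of the stretch of the path in which the bonds change.

How high is the transition state? The calculation gives a 20.3 kcal/mol barrier above the complex of the two partners, in electronic energy at B3LYP-D3(BJ)/def2-SVP in the gas phase. Right beside it stands a 21.4 kcal/mol barrier above the complex of the two partners, in electronic energy at ωB97M-V/def2-TZVP//B3LYP-D3(BJ)/def2-SVP in the gas phase.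

Is this transition state early or late? Early or late is judged here by the bond orders: on average the two forming bonds have come 29% of their way at the transition state (early under 40%, late over 60%), which makes it early; the place on the way, in per cent of the stretch, is a second measure.

Along the path the bonds change in one stage.

Same atoms at the closing part of the stretch, C5-C8 and N4-C2. 99% of the way along the stretch of the path in which the bonds change, the electronic energy at B3LYP-D3(BJ)/def2-SVP in the gas phase lies 27.5 kcal/mol below the complex of the two partners; C5-C8 measures 1.58 Å (bond order 0.92), N4-C2 measures 1.46 Å (1.08).

At 99% of that stretch the path is not yet at its end: the energy there lies 14.1 kcal/mol above the minimum at the product end of the path. The whole step carries a reaction energy that comes to -41.6 kcal/mol between the minima at the two ends of the path, in electronic energy at B3LYP-D3(BJ)/def2-SVP in the gas phase.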